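`CC(C)(C)OC(=O)[CH:2]=[N+:4]=[N-:6].CS[CH:7]=[CH2:8]`

Two bonds have to be made: C2-C8 forms and N6-C7 forms. None is broken outright. The partners are `CC(C)(C)OC(=O)[CH:2]=[N+:4]=[N-:6]`, where C2 carries the ester group and N6 is the terminal nitrogen, and `CS[CH:7]=[CH2:8]`, where C7 carries the methylthio group and C8 is the methylene end.

What do the drawn structures say about the rest of the skeleton? C2-N4 drops to a single bond, and C8-C7 drops to a single bond as well. The product `CS[C@@H:7]1[N:6]=[N:4][C@H:2](C(=O)OC(C)(C)C)[CH2:8]1` is a five-membered ring with the ester group and the methylthio group on the two carbons next to the nitrogens.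

What does the saddle point look like? In the optimised structure the reacting atoms form a ring of five atoms, with the ester carbonyl group s-trans to the C2-N4 bond.

How high is the climb to it, and by which convention is it counted? One sentence settles the convention: unless something else is named, an energy here is an electronic energy at B3LYP-D3(BJ)/def2-SVP in the gas phase, and a barrier is counted from the separated molecules. The geometry's own level yields a barrier of 12.3 kcal/mol in electronic energy above the separated molecules at B3LYP-D3(BJ)/def2-SVP in the gas phase. For the whole step the same level has a -28.8 kcal/mol reaction energy in electronic energy between the separate, relaxed molecules of the two sides at B3LYP-D3(BJ)/def2-SVP in the gas phase.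

The saddle point and the minima on both sides were optimised once only; every other level is a single point on those structures. How does the number differ from one level to another?

Take the related names to begin with. On the structures as they stand, set against B3LYP-D3(BJ)/def2-SVP, B3LYP/def2-SVP//B3LYP-D3(BJ)/def2-SVP raises the barrier, counted from the separated molecules, by 10.0 kcal/mol, both in electronic energy in the gas phase. The result is a barrier of 22.2 kcal/mol in electronic energy above the separated molecules at B3LYP/def2-SVP//B3LYP-D3(BJ)/def2-SVP in the gas phase, and it comes with a -20.9 kcal/mol reaction energy in electronic energy between the separate, relaxed molecules of the two sides at B3LYP/def2-SVP//B3LYP-D3(BJ)/def2-SVP in the gas phase.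

What does the other small basis set give? Here set against B3LYP-D3(BJ)/def2-SVP, B3LYP-D3(BJ)/6-31G(d)//B3LYP-D3(BJ)/def2-SVP lowers the barrier, counted from the separated molecules, by 1.4 kcal/mol, both in electronic energy in the gas phase. That amounts to a barrier of 10.8 kcal/mol in electronic energy above the separated molecules at B3LYP-D3(BJ)/6-31G(d)//B3LYP-D3(BJ)/def2-SVP in the gas phase.

Then come the three remaining levels. For the next one, set against B3LYP-D3(BJ)/def2-SVP, PBE0-D3(BJ)/def2-TZVP//B3LYP-D3(BJ)/def2-SVP raises the barrier, counted from the separated molecules, by 2.6 kcal/mol, both in electronic energy in the gas phase. After that, set against B3LYP-D3(BJ)/def2-SVP, ωB97X-D/6-311+G(d,p)//B3LYP-D3(BJ)/def2-SVP raises the barrier, counted from the separated molecules, by 5.1 kcal/mol, both in electronic energy in the gas phase. And for the remaining name, set against B3LYP-D3(BJ)/def2-SVP, M06-2X/def2-TZVP//B3LYP-D3(BJ)/def2-SVP raises the barrier, counted from the separated molecules, by 7.3 kcal/mol, both in electronic energy in the gas phase. The single point there comes out as a barrier of 19.5 kcal/mol in electronic energy above the separated molecules at M06-2X/def2-TZVP//B3LYP-D3(BJ)/def2-SVP in the gas phase.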